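The forecaster could see the two drawn structures, the list of bonds that change, and the method that would be applied; no length, no energy and no frequency from the calculation was available to it. The reactant is `c1c[cH:2][n:9][nH]1`, a five-membered ring with two adjacent nitrogen atoms, one of which already bears a hydrogen. The product is `c1[cH+][nH][nH:9][c-:2]1`, in which both nitrogen atoms bear a hydrogen and C2 is drawn with a formal negative charge. C2 and N9 are direct neighbours in the ring. The bond C2-H2 breaks and the bond N9-H2 forms, so the three reacting atoms make up a ring of three at the transition state. No bond of the ring framework is drawn differently in its connectivity.

From these structures the forecaster reasoned that H2 would have to bridge two directly bonded ring atoms. It expected both partial bonds to be stretched and poorly aligned with the in-plane orbitals that should release and accept the hydrogen. The forecaster argued that the lone pair developing at C2 would lie in the ring plane, and it thought that the neighbouring atoms would offer this centre little stabilisation. On these arguments it expected a costly shift. The forecaster also judged that the product would lie well above the reactant in energy, and it inferred that this should push the saddle point toward the product side. The guesses for the two lengths were expected to reflect such a geometry.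

The geometry comes before the energies. The calculation places C2-H2 at 1.09 Å at the reactant end of the path, and N9-H2 at 1.01 Å at the product end of the path. Between these two ends, the saddle point shows lengths of 1.19 Å for N9-H2 and 1.37 Å for C2-H2 at the transition state. It is characterised by a single imaginary frequency of 1524i cm-1, and of the stretching of the two forming and breaking bonds in the imaginary mode, C2-H2 makes up 55%. As for the course of the reaction, the path runs in one stage.

How far the bonds have changed is a matter of bond orders, and a convention is needed for them: the bond orders are of Wiberg's kind, in the IAO basis and the charges are IAO charges, at B3LYP-D3(BJ)/def2-SVP. The calculation gives an N9-H2 bond order of 0.50 at the transition state and a C2-H2 bond order of 0.38. Expressed as progress, the two forming and breaking bonds have made 58% of their change in bond order on average. The charges describe the migrating hydrogen and the carbon it leaves. The calculation assigns a charge of 0.15 e on H2 at the reactant end of the path and a charge of -0.07 e on C2. At the saddle point it assigns a charge of 0.29 e on H2 at the transition state and a charge of -0.23 e on C2.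

The energies also need a convention: unless something else is named, an energy here is an electronic energy at ωB97M-V/def2-TZVP on geometries from B3LYP-D3(BJ)/def2-SVP in the gas phase, and a barrier is counted from the minimum at the reactant end of the path. For the climb the calculation gives a barrier of 80.4 kcal/mol in electronic energy above the minimum at the reactant end of the path at ωB97M-V/def2-TZVP//B3LYP-D3(BJ)/def2-SVP in the gas phase. For the whole step it gives a reaction energy of 49.3 kcal/mol in electronic energy between the minima at the two ends of the path at ωB97M-V/def2-TZVP//B3LYP-D3(BJ)/def2-SVP in the gas phase.

The guesses can now be taken one at a time. On the breaking bond, the blind forecast of 1.38 Å for C2-H2 at the transition state came out 0.01 Å too long, which counts as a hit. On the forming bond, the forecast of 1.32 Å for N9-H2 came out 0.13 Å too long, which counts as a hit. On the place of the saddle point along the path, the blind forecast that the transition state would be late does not hold: the saddle point is central. On the energy, the blind forecast of 72.0 kcal/mol for the barrier in electronic energy above the minimum at the reactant end of the path at ωB97M-V/def2-TZVP//B3LYP-D3(BJ)/def2-SVP in the gas phase came out 8.4 kcal/mol too low.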